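`CC(C)/[CH:6]=[S+:5]/[O-:9].C[C:8](C1CC1)=[CH2:4]`

I start with the drawings. One partner is `CC(C)/[CH:6]=[S+:5]/[O-:9]`: an isopropyl group on C6, then S5, then O9, with formal charges on sulfur and oxygen. The alkene partner has a methyl group and a second group on C8, and a bare methylene, C4, at the other end. In one member that second group is cyclopropyl, `[CH2:4]=[C:8](C)C1CC1`. In the other it is 3-furyl, `C=C(C)c1ccoc1`. That is the one change.

Now the bonds. C6-C8 forms. O9-C4 forms. C6-S5 drops to a single bond. C8-C4 drops to a single bond. Five atoms close into a ring: C6, S5, O9, C4 and C8. The varied group sits on C8 itself, an atom that gains a bond.

What would one expect from the structures? The forecaster reasoned that C8 would carry a share of positive charge at the transition state. To the forecaster, the question was how well the group on C8 would spread that charge. The forecaster thought the flat furyl ring would delocalize it directly through its pi system. It judged that the cyclopropyl ring would give smaller help through its bent bonds. It expected the furyl group to raise the occupied frontier orbital of the alkene and strengthen the contact with the dipole. The forecaster expected the 3-furyl member to have the lower barrier. It guessed a size for that gap too.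

Energies are given in electronic energy at ωB97M-V/def2-TZVP//B3LYP-D3(BJ)/def2-SVP in the gas phase, unless something else is named, and a barrier is counted from the separated molecules. The members are compared by their endo transition states, and the exo ones are left out. Endo and exo go by the alkene's methyl group here, and not by the group that is varied. On the ranking of the two members, the blind forecast that the 3-furyl member would have the lower barrier holds: the barrier in electronic energy above the separated molecules at ωB97M-V/def2-TZVP//B3LYP-D3(BJ)/def2-SVP in the gas phase for the 3-furyl member, 21.7 kcal/mol, is lower than that for the cyclopropyl member, 23.5 kcal/mol. The blind forecast of 1.5 kcal/mol for the gap by which the 3-furyl member would lie below the other, both barriers taken in electronic energy above the separated molecules at ωB97M-V/def2-TZVP//B3LYP-D3(BJ)/def2-SVP in the gas phase, came out 0.3 kcal/mol too small, which counts as a hit. From one member to the other, the barrier in electronic energy above the separated molecules at ωB97M-V/def2-TZVP//B3LYP-D3(BJ)/def2-SVP in the gas phase of the 3-furyl member lies 1.8 kcal/mol below that of the cyclopropyl member.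

Now I open up each transition state. By bond order is meant the Wiberg bond order in the IAO basis, by charge the IAO charge, at B3LYP-D3(BJ)/def2-SVP. I begin with where it lies: the transition state is early in both members.

I go to C8, the atom that carries the group, and to its neighbours in the ring. The two members are about the same in the share of its change in bond order that C6-C8 has made, the charge on C6, the charge on O9 and the charge on C8, all at the transition state.

Next I take the carbon-oxygen bond at the methylene end. The share of its change in bond order that O9-C4 has made at the transition state of the 3-furyl member, 44%, is larger than that at the transition state of the cyclopropyl member, 38%. Within the cyclopropyl member, O9-C4 and C6-C8 are about equally far along at the transition state of the cyclopropyl member.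

I stay at that methylene carbon and read its charge. The charge on C4 at the transition state of the cyclopropyl member, -0.19 e, is more negative than that at the transition state of the 3-furyl member, -0.16 e.

Where does each step end? Both end in the closed ring. The reaction energy in electronic energy between the separate, relaxed molecules of the two sides at ωB97M-V/def2-TZVP//B3LYP-D3(BJ)/def2-SVP in the gas phase for the cyclopropyl member, -32.1 kcal/mol, and that for the 3-furyl member, -31.6 kcal/mol, are about the same.

I finish on the two barriers once more: the barrier in electronic energy above the separated molecules at B3LYP-D3(BJ)/def2-SVP in the gas phase for the 3-furyl member, 9.8 kcal/mol, is lower than that for the cyclopropyl member, 11.8 kcal/mol.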